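At the reactant end of the path stands a single molecule. The whole change as drawn is `C[Se@:6](=[O:2])[C:8]1(c2ccco2)CC[CH2:3]1>>C[Se:6][OH:2].c1coc([C:8]2=[CH:3]CC2)c1`. The step drawn here, read from left to right, is a selenoxide syn elimination. In the reactant `C[Se@:6](=[O:2])[C:8]1(c2ccco2)CC[CH2:3]1`, Se6 carries a methyl group, a double bond to O2 and a single bond to C8. C8 is a carbon of a four-membered ring and also bears the furan ring. C3 is its neighbour in that ring, and C3 holds H3, the hydrogen that moves.

Reading across the arrow, two bonds break, H3-C3 and C8-Se6, and one new bond forms, H3-O2. C3-C8 rises to a double bond inside the four-membered ring, and Se6-O2 drops to a single bond. Two molecules stand on the right: the selenium compound `C[Se:6][OH:2]`, with the former H3 now on O2, and the ring compound `[CH:3]1=[C:8](c2ccco2)CC1`, which keeps the furan ring on C8. The reacting atoms H3, O2, Se6, C8 and C3 form a ring of five atoms at the transition state.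

For the energies, the level is B3LYP-D3(BJ)/def2-SVP in the gas phase, the energies are given in electronic energy and a barrier is counted from the minimum at the reactant end of the path, unless something else is named. For the bonds, the bond orders are of Wiberg's kind, in the IAO basis. The atoms to watch are H3, C3 and O2, and the pair C8 and Se6. In the calculation, at 27% of the stretch of the path in which the bonds change, the electronic energy at B3LYP-D3(BJ)/def2-SVP in the gas phase is 6.9 kcal/mol above the minimum at the reactant end of the path, with H3-O2 at 1.96 Å (bond order 0.06), H3-C3 at 1.11 Å (0.88), C8-Se6 at 2.38 Å (0.58).

Where does the transition state lie? The transition state is reached at 66% of the stretch of the path in which the bonds change.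

How high is that saddle point? The calculation finds a barrier of 15.7 kcal/mol at B3LYP-D3(BJ)/def2-SVP in the gas phase, in electronic energy, above the minimum at the reactant end of the path. Beside it stands a barrier of 26.7 kcal/mol at ωB97M-V/def2-TZVP//B3LYP-D3(BJ)/def2-SVP in the gas phase, in electronic energy, above the minimum at the reactant end of the path.

How far have the three forming and breaking bonds come at that point? At the transition state the three forming and breaking bonds stand, on average, at 48% of their change in bond order; under 40% counts as early and over 60% as late, so it is central; the per cent of the stretch measures something else, the place on the way.

Do H3-C3 and H3-O2 change together or one after the other? Along the path H3-C3 and H3-O2 change together.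

Is either of these two further along at the transition state? H3-C3 and H3-O2 are about equally far along at the transition state.

And where along the stretch is the third bond, C8-Se6, half changed? C8-Se6 is half changed at 60% of the stretch of the path in which the bonds change. The path has a single stage.

The atoms to watch now are O2, which holds the former H3, then C3, and the pair C8 and Se6. Along the computed path, at 98% of the stretch of the path in which the bonds change, the electronic energy at B3LYP-D3(BJ)/def2-SVP in the gas phase is 1.2 kcal/mol above the minimum at the reactant end of the path, with H3-O2 at 0.99 Å (bond order 0.79), H3-C3 at 1.85 Å (0.08), C8-Se6 at 2.91 Å (0.06).

From the point at 98% of that stretch the energy has 6.2 kcal/mol yet to fall to the minimum at the product end of the path. The step carries a reaction energy of -5.0 kcal/mol at B3LYP-D3(BJ)/def2-SVP in the gas phase, in electronic energy, between the minima at the two ends of the path.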